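On seeing `FC(F)(F)c1ccc([C:1]([CH:8]=[C:5]=[O:10])=[O:3])cc1.FC(F)(F)[CH:7]=[O:6]>>FC(F)(F)c1ccc([C:1]2=[CH:8][C:5](=[O:10])[O:6][C@H:7](C(F)(F)F)[O:3]2)cc1` the forecaster thought at once of the ketene carbon C5 as the place of attack. The step drawn here, read from left to right, is a [4+2] cycloaddition of an alpha-oxoketene with a carbonyl compound to a 1,3-dioxin-4-one. Partner A is `[O:10]=[C:5]=[CH:8][C:1](=[O:3])c1ccc(C(F)(F)F)cc1`, which bears C1, O3, C5, C8 and O10, and partner B is `[O:6]=[CH:7]C(F)(F)F`, which bears O6 and C7.

Let us read the drawing slowly and keep every number off the board for now. In partner A the aryl ring carries C1, C1 carries O3 as a carbonyl oxygen, and C1 is joined through C8 to the ketene carbon C5, which holds O10. In partner B a trifluoromethyl group stands on C7, and C7 holds O6 in an aldehyde group. We draw two new bonds, O3-C7 and C5-O6, and with them the ring of the product closes. Going round that ring we meet C1, C8, C5, O6, C7 and O3. In the drawn product C1-C8 rises to a double bond, while O3-C1, C8-C5 and C7-O6 each drop to a single bond.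

Now we follow the forecaster along. The forecaster reasoned that C5 should be strongly electrophilic. It reasoned that O6 should approach C5 as a lone-pair donor and that closure at O3-C7 should trail. The forecaster argued that the trifluoromethyl group on C7 would weaken O6 as a donor and make C7 more electrophilic. In the forecaster's view the trifluoromethylphenyl group on C1 would make O3 a weaker donor and C5 a stronger acceptor. It expected these pushes to cancel roughly in the barrier. It expected C5-O6 to be the well-advanced contact and O3-C7 to be the long one. It expected a transition state central in character.

Now we go to the calculation and walk along the path from the complex of the two partners. The optimised saddle point has a single imaginary frequency of 151i cm-1. Which way does that mode move the atoms? Of the stretching of the two forming bonds in the imaginary mode, C5-O6 makes up 67%.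

We take the two contacts one at a time on the board. The carbonyl oxygen of partner A reaches for the aldehyde carbon, and the structure has an O3-C7 distance of 2.07 Å at the transition state. The forecast of 2.35 Å for O3-C7 was 0.28 Å too long. The aldehyde oxygen meets the ketene carbon on the other side of the ring, with a C5-O6 distance of 2.17 Å. The forecast of 1.85 Å for C5-O6 was 0.32 Å too short. For scale, we set beside them an O3-C7 distance of 1.41 Å at the product end of the path and a C5-O6 distance of 1.39 Å.

How much bonding do these contacts carry? By bond order is meant the Wiberg bond order in the IAO basis, by charge the IAO charge, at B3LYP-D3(BJ)/def2-SVP. At the saddle point we count a bond order of 0.23 for O3-C7 at the transition state and a bond order of 0.16 for C5-O6. The skeleton of partner A shows a bond order of 1.19 for C1-C8, a bond order of 1.58 for O3-C1 and a bond order of 1.47 for C8-C5. The aldehyde group of partner B shows a bond order of 1.71 for C7-O6, and the outer carbonyl of the ketene end shows a bond order of 2.10 for O10-C5. O3-C7 stands at 21% of its change in bond order, and C5-O6 stands at 16% of its change in bond order. The two forming bonds have made 19% of their change in bond order on average. At the transition state, O3-C7 and C5-O6 are about equally far along. As for where the saddle point lies on the way from complex to product, the blind forecast that the transition state would be central does not hold: this is an early transition state.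

Let us turn from geometry to the orbitals. Partner A has the HOMO of partner A at -7.4 eV at B3LYP-D3(BJ)/def2-SVP and the LUMO of partner A at -2.3 eV at B3LYP-D3(BJ)/def2-SVP. Partner B brings the HOMO of partner B at -8.3 eV at B3LYP-D3(BJ)/def2-SVP and the LUMO of partner B at -2.2 eV at B3LYP-D3(BJ)/def2-SVP. The gap from the HOMO of partner A to the LUMO of partner B at B3LYP-D3(BJ)/def2-SVP, 5.2 eV, is smaller than the gap from the HOMO of partner B to the LUMO of partner A at B3LYP-D3(BJ)/def2-SVP, 6.0 eV.

Next comes the charge on each partner. Partner A has given up 0.06 e of charge at the transition state, and partner B has taken up 0.06 e of charge at the transition state. We look at the two oxygens that enter the new bonds. O3 has a charge of -0.48 e on O3 at the reactant end of the path and a charge of -0.42 e on O3 at the transition state. For O6 the pair is a charge of -0.35 e on O6 at the reactant end of the path and a charge of -0.41 e on O6 at the transition state.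

Now we write energies on the board. For these, the level is ωB97M-V/def2-TZVP//B3LYP-D3(BJ)/def2-SVP in the gas phase and the energies are given in free energy (harmonic, 1 M), unless something else is named; a barrier is counted from the complex of the two partners. Partner A, bent into its saddle-point shape, pays an electronic distortion energy of partner A of 9.8 kcal/mol at B3LYP-D3(BJ)/def2-SVP in the gas phase. Partner B pays an electronic distortion energy of partner B of 3.2 kcal/mol at B3LYP-D3(BJ)/def2-SVP in the gas phase. Against these stands an electronic interaction energy of -16.3 kcal/mol between the two distorted partners at the transition state at B3LYP-D3(BJ)/def2-SVP in the gas phase. The path as a whole closes with a reaction energy in free energy (harmonic, 1 M) between the minima at the two ends of the path at ωB97M-V/def2-TZVP//B3LYP-D3(BJ)/def2-SVP in the gas phase that comes to -19.6 kcal/mol.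

How high is the climb to the saddle point? The calculation gives a barrier of 11.4 kcal/mol in free energy (harmonic, 1 M) above the complex of the two partners at ωB97M-V/def2-TZVP//B3LYP-D3(BJ)/def2-SVP in the gas phase. The blind forecast of 15.0 kcal/mol for the barrier in free energy (harmonic, 1 M) above the complex of the two partners at ωB97M-V/def2-TZVP//B3LYP-D3(BJ)/def2-SVP in the gas phase was 3.6 kcal/mol too high.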